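Notes to self on one step: `CCC[C@@H](Cc1oc(=O)cc(OC)c1CO)[OH:7].CN(C)c1cc[n+:8]([C:6](C)=O)cc1.CC(=O)[O-:4]>>CCC[C@@H](Cc1oc(=O)cc(OC)c1CO)[O:7][C:6](C)=O.CC(=O)[OH:4].CN(C)c1cc[n:8]cc1`.

On seeing these structures the forecaster pictured a tight ion pair as the reactant minimum. The forecaster was given the structures, the changing bonds, the method and what was asked, and no number. As drawn, the step is an acyl transfer from an acyl pyridinium ion to an alcohol, with a carboxylate taking the proton.

Reading the drawing for my own use: O7 sits on the secondary carbinol carbon of the substrate and carries H7. C6 is the acetyl carbonyl carbon, bonded to the ring nitrogen N8, and N8 bears the positive charge as drawn. O4 is an oxygen of the acetate. O7-C6 forms and C6-N8 breaks; O7-H7 breaks and H7-O4 forms. On the right stand the acetate ester of the substrate, acetic acid and the neutral pyridine. Counting formal charges, the left side has one plus and one minus, and the right side has none.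

The forecaster reasoned that the ion pair should be strongly stabilised in the gas phase. The forecaster concluded that the barrier would not be negligible for that reason. The forecaster argued that three things should pull the other way: a highly electrophilic acylpyridinium carbon, a good leaving group in the dimethylamino-substituted pyridine, and acetate as a strong base in the gas phase. The forecaster guessed a figure for the barrier from that balance.

The forecaster expected C6-N8 to stretch at the transition state because the weak acyl-nitrogen bond should give way readily as C6 pyramidalised. The forecaster argued that O7-C6 should be well formed at that point but long against a normal single bond. The forecaster reasoned that a strongly basic and partly deprotonated O7 would need little approach to push out the leaving group.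

Now the calculation. OrbMol v2 (a neural network potential) yielded coordinates and energies. The potential was fitted to ωB97M-V with def2-TZVPD. Electronic energies were corrected by a small network taught on like steps at the potential's target DFT level. The zero is the minimum at the start of the path, in gas-phase electronic energy; in that minimum the molecules form one complex.

How high is the step? The computation finds an activation barrier of 6.7 kcal/mol. The blind guess of 12.0 kcal/mol for the barrier was 5.3 kcal/mol too high. For the overall balance of the step, the figure is an energy of reaction of -14.3 kcal/mol, between the path's two minima, where the products remain together as one complex. The barrier starts from one conformer and arrangement of the partners, and a lower one is not ruled out.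

Next H7, the atom that changes partner from O7 to O4. Here the optimised structures have O7-H7 of length 1.00 Å at the path's start and O7-H7 at 1.22 Å at the transition state. On the receiving side stand H7-O4 at 1.20 Å at the saddle and H7-O4 at 0.98 Å in the path's last minimum. Wiberg bond orders are those of GFN2-xTB. In those terms the two bonds to the hydrogen show a bond order of 0.38 for O7-H7 at the transition state and a bond order of 0.44 for H7-O4.

Now the acyl carbon and its old partner N8. The computation returns a C6-N8 distance of 1.46 Å at the start of the path and C6-N8 at 1.52 Å in the transition structure. The guess of 1.82 Å for C6-N8 came out 0.30 Å too long. The same bond carries a bond order of 0.84 for C6-N8.

The remaining bond is the new one that forms between O7 and C6. It shows a bond order of 0.33 for O7-C6. The optimised geometries give O7-C6 measuring 1.37 Å at the path's end and O7-C6 at 1.95 Å at the saddle point. The forecast of 1.70 Å for O7-C6 ended up 0.25 Å too short. The electronic energies contain no zero-point energy, while a hydrogen moves in this step. The path ends with the pyridine off the carbon, and a shallow adduct in between cannot be ruled out at the reference level.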